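`C[CH2:5][n:3]1c2cc(O)cc(Cl)c2[cH:7][c:2]1-[c:1]1[c:4]([Cl:8])cc(O)c[c:10]1[Cl:9]`

Start with the atoms that flank the bond C2-C1 in this molecule: `C[CH2:5][n:3]1c2cc(O)cc(Cl)c2[cH:7][c:2]1-[c:1]1[c:4]([Cl:8])cc(O)c[c:10]1[Cl:9]`. Around C2-C1, N3 bears a methylene carbon, C7 bears a hydrogen, C4 bears a chlorine and C10 bears a chlorine. Now place those atoms in their rings. C2 belongs to a five-membered ring that also holds N3 and C7, and that ring is fused to a six-membered ring. The fused six-membered ring carries a hydroxy group and a chlorine, and the chlorine sits on the carbon beside the fusion atom bonded to C7. The methylene carbon on N3 ends in a methyl group, which makes an ethyl group. C1 belongs to a separate six-membered ring, with a hydroxy group straight across from it. Keep your eye on the labels: H5 sits on the methylene carbon, H7 on C7, Cl8 on C4 and Cl9 on C10. What kind of motion do you have here? The motion is a turn about the bond linking two aromatic rings, through the flat form. Which atoms meet on the way? Going through the plane brings N3 past C10 and C7 past C4. The origin of both energies and geometries is the neural network potential OrbMol v2. The drawing leaves you a few questions: how do the rings stand at each point, how tight does each passage get, and what does the journey cost? Take the rings first. The twist about C2-C1 is about 80° in the starting form, 13° at the top of the barrier and about 80° in the final form. The torsion angle N3-C2-C1-C4 is 169° at the top of the barrier. What happens to the framework around the bond? At the top of the barrier C2-C1 comes to 1.50 Å; it is 1.47 Å in the starting form and 1.47 Å in the final form. At the top of the barrier the angle C7-C2-C1 comes to 122°; it is 129° in the starting form and 129° in the final form. And the passages? Where N3 passes C10, the nearest approach is H5···Cl9 at 2.36 Å. At the top of the barrier, where C7 meets C4, H7···Cl8 is down to 2.30 Å. The potential aims to copy ωB97M-V/def2-TZVPD. What, then, does the journey cost, and where does it finish? The scale is gas-phase electronic energy, from the starting form. The path begins with a climb of 32.7 kcal/mol to the saddle point. The path was followed from a single initial conformer. The end lies at 0.0 kcal/mol against the start, which counts as level. One ring is symmetric about the axis in the drawing, so a turn in the opposite sense brings equivalent atoms together; it was not computed.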